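`CC[N+:2](=[CH2:4])[O-:3].CC(=O)[C:8]#[CH:1]`

Start with the ring where the bonds change, five reacting atoms at the saddle point, C4, N2 and O3 from one molecule and C8 and C1 from the other, in the reaction as drawn: `CC[N+:2](=[CH2:4])[O-:3].CC(=O)[C:8]#[CH:1]>>CC[N:2]1[CH2:4][CH:1]=[C:8](C(C)=O)[O:3]1`. The molecule on the left, `[CH2:4]=[N+:2]([O-:3])CC`, is a nitrone. N2 carries the formal plus charge and has three neighbours: the methylene carbon C4 on a double bond, the oxygen O3 on a single bond with the formal minus charge, and an ethyl group. The second molecule, `[CH:1]#[C:8]C(C)=O`, has a carbon-carbon triple bond between C1 and C8. C1 is the terminal end and bears one hydrogen. C8 bears an acetyl group, its carbonyl carbon bonded directly to C8. The product, `CCN1CC=C(C(C)=O)O1`, carries no formal charges and has a five-membered ring holding one nitrogen and one oxygen, bonded to each other.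

As drawn, from left to right, this step is a 1,3-dipolar cycloaddition of a nitrone to an alkyne.

Now walk round the atoms. Two bonds form, and each joins the two molecules. C4-C1 is a new bond between the methylene end of the nitrone and the terminal alkyne carbon. O3-C8 is a new bond between the oxygen and the alkyne carbon that holds the acetyl group. C4-N2 drops to a single bond. C1-C8 goes from triple as drawn to double, and it is the one carbon-carbon double bond of the product ring. N2-O3 is drawn single on both sides. None of the drawn connections is lost.

Next, the groups. Each stays where it started: the ethyl group on N2, two hydrogens on C4, one hydrogen on C1, the acetyl group on C8. O3 carries no group and links N2 to C8 in the product. C4 links N2 to C1. Of the five reacting atoms, N2 and C8 are the two that bear a carbon group from outside the ring, and C4 and C1, the pair joined by the new carbon-carbon bond, bear hydrogens alone. In the product the acetyl group stands directly on the ring's double bond, at the carbon that also holds O3.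

A bond's progress is the share made of its change in Wiberg bond order from end to end of the path; the energies, electronic, in the gas phase, at B3LYP-D3(BJ)/def2-SVP, count from the complex of the two partners. 10.3 kcal/mol is the barrier, -43.9 kcal/mol the reaction energy. At the saddle point C4-C1 measures 2.04 Å (bond order 0.43) and O3-C8 measures 2.34 Å (bond order 0.21). There the two forming bonds have come 30% of their way on the mean; in its class, 223 steps computed alike, the median is 31% and eight of ten lie between 28% and 33%: this step lies inside that span. Halved at the median of their reaction energies, -43.3 kcal/mol, these steps show a median of 29% at the saddle points of the more downhill half and of 32% in the other half: in this class the bonds have come less far at the saddle points of the more downhill steps; this step is of the more downhill half. Three classes computed alike, in the order of their median reaction energies, each with that median and with the median of how far the bonds have come at its saddle points: this step's own class, 223 steps: -43.3 kcal/mol, 31%; 90 steps of the kind a [3,3]-sigmatropic rearrangement of an allylic imidate to an amide (the Overman type): -19.1 kcal/mol, 45%; 408 steps of the kind a cheletropic loss of sulfur dioxide from a 3-sulfolene to a diene: +1.1 kcal/mol, 54%. On a next step of this step's class allow for 3 points to either side of the class's median: eight of ten or more of its steps lie within that; less far the more downhill that next step is. At the more reliable ωB97M-V/def2-TZVP the median reaction energy for the cheletropic loss of sulfur dioxide from a 3-sulfolene to a diene would be about +14 kcal/mol in place of +1.1 kcal/mol.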